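`CC(C)(C)/[C:8](=[N:1]\C)[N:3]=[N+:9]=[N-:5]>>CC(C)(C)[c:8]1[n:1](C)[n:5][n:9][n:3]1`

`COc1ccc(/[C:8](=[N:1]\C)[N:3]=[N+:9]=[N-:5])cc1>>COc1ccc(-[c:8]2[n:1](C)[n:5][n:9][n:3]2)cc1`

The pair shown is made of two reactions of a single class: from left to right as drawn, an azide-tetrazole ring closure each time.

One group separates the two reactions: on C8 the tert-butyl member bears a tert-butyl group, the 4-methoxyphenyl member a 4-methoxyphenyl group, whose methoxy oxygen stands para to the ring carbon bonded to C8. On each left-hand side stands one open-chain molecule: C8 is doubly bonded to N1, which carries a methyl group, and singly bonded to N3, the end of the azide chain N3, N9, N5 that is attached to carbon, with a formal positive charge on N9 and a formal negative charge on N5. On each right-hand side stands a tetrazole, a ring of five atoms, four of them nitrogen and one carbon, and neither formal charge remains in it. For both members the drawing shows one new bond, N1-N5, which closes the ring, and no bond between two atoms is gone. N1-C8 and N3-N9 drop to single bonds and C8-N3 rises to a double bond in the alternating form of the ring. The changed group is attached to C8 on both sides: in the left-hand chain and in the right-hand ring it stands on an atom whose bonds change, and next to N1, one end of the new bond.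

Reaction energies are ranked with their signs, the more negative being the lower, and not ranked at 1.0 kcal/mol or less apart; structures are not part of the comparison: reactants and products are the gas-phase ones in both media; a reaction energy is, for both members, the difference between the reactant and the product, each at its lowest located minimum, left-hand side subtracted from right-hand side; what is compared throughout is the electronic reaction energy at B3LYP-D3(BJ)/def2-SVP.

For the reaction energy in the gas phase the calculation returns -20.2 kcal/mol for the tert-butyl member and -18.3 kcal/mol for the 4-methoxyphenyl member; the tert-butyl member's reaction energy is the lower of the two, by 1.9 kcal/mol.

Taken in a conductor-like polarizable continuum model of acetonitrile, the reaction energy is -27.0 kcal/mol in the tert-butyl member's case and -24.5 kcal/mol in the 4-methoxyphenyl member's: a difference of 2.5 kcal/mol, and the tert-butyl member lies lower.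

Run the 4-methoxyphenyl member's reaction forwards and the tert-butyl member's backwards, on paper: the energy of that exchange is the 4-methoxyphenyl member's reaction energy less the tert-butyl member's.

Between the gas phase and the conductor-like model of acetonitrile the shifts in reaction energy are -6.8 kcal/mol for the tert-butyl member, -6.2 kcal/mol for the 4-methoxyphenyl member; that takes the difference from +1.9 kcal/mol to +2.5 kcal/mol: a change of 0.6 kcal/mol.

From 176 reactions of this class 217 pairs were formed and counted: this change of medium shifts a reaction energy by 5.8 kcal/mol and the difference within a pair by 0.4 kcal/mol, median sizes; in eight pairs out of ten the difference changes by at most 0.7 kcal/mol; 57 pairs can be ranked in the gas phase, and in the conductor-like model of acetonitrile the ranking is unchanged in 43, reversed in none and lost, as too close, in 14; this pair is part of that count.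

Given a further pair from this class, the difference in the gas phase is kept as the estimate in the conductor-like model of acetonitrile, with 0.7 kcal/mol either way covering eight cases out of ten; the lower member stays the lower in 43 of 57 pairs that can be ranked; single reaction energies are shifted at least twice as much, 5.8 kcal/mol against 0.4 kcal/mol in the median; the counts compare one setting with the other and give no verdict on the continuum model.

This pair's own difference changes by 0.6 kcal/mol between the two settings, within the rule's 0.7 kcal/mol; the tert-butyl member stays the lower member, in the gas phase and in the conductor-like model of acetonitrile.

How often such an estimate holds was counted on some computed cases of the class; for further cases it may hold less often.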